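`C[S:4][O:9][C:1](C)(C)[C:7]#[C:3]c1ccc(C#N)cc1`

C3-S4 has to be made and C1-O9 has to be broken in `C[S:4][O:9][C:1](C)(C)[C:7]#[C:3]c1ccc(C#N)cc1>>C[S@:4](=[O:9])[C:3](c1ccc(C#N)cc1)=[C:7]=[C:1](C)C`. As drawn, from left to right, this step is a [2,3]-sigmatropic rearrangement of a propargylic sulfenate to an allenyl sulfoxide. In the reactant, the atoms S4, O9, C1, C7 and C3 form an unbranched line of five atoms. S4 carries a methyl group and is joined by a single bond to O9. O9 is joined by a single bond to C1, which carries two methyl groups and is also bonded to C7. C7 and C3 share a triple bond, and C3 bears a phenyl ring with a cyano group at its para position. The new bond C3-S4 joins the two ends of that line, and the loss of C1-O9 opens the line between its second and third atoms. S4-O9 rises to a double bond, and O9 ends up bonded to S4 alone. C7-C1 rises to a double bond, and C3-C7 is drawn as a double bond in the product, where the reactant has a triple bond. The product has C7 as the central atom of an allene, flanked by double bonds to C1 and C3. One end of that allene, C1, is a dimethyl-substituted carbon. The other end, C3, is bonded to the sulfur and to the aryl ring. S4 in the product has three bonded partners, namely its methyl group, O9 and C3, and the drawing specifies its configuration. A reaction energy is the difference between the reactant and the product, each at its lowest located minimum; the geometries come from B3LYP-D3(BJ)/def2-SVP and stay the same at both levels; electronic energies in the gas phase are used throughout. For this step the calculation gives a reaction energy of 7.1 kcal/mol at B3LYP-D3(BJ)/def2-SVP and of -0.7 kcal/mol at ωB97M-V/def2-TZVP: a shift of -7.8 kcal/mol; the two levels give the reaction energy opposite signs. Over 89 counted steps of this class, the shift has its median at -7.8 kcal/mol; -9.2 kcal/mol to -6.7 kcal/mol holds eight of ten; this step, one of those counted, lies inside that span. Given a further step of the class, its reaction energy at B3LYP-D3(BJ)/def2-SVP less 7.8 kcal/mol stands for the one at ωB97M-V/def2-TZVP, usually to within 1.4 kcal/mol (how far the span above reaches from its median); that margin is on the change of level alone. On this step 7.1 kcal/mol less 7.8 kcal/mol gives -0.7 kcal/mol, which is the value computed at ωB97M-V/def2-TZVP to the tenth.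

How often such an estimate holds was counted on some computed cases of the class; for further cases it may hold less often.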